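`C=[C:9]([C:5](=O)[OH:3])[C:6](N)=O`

Bonds to sort out: C6-O3, C6-C9, C5-O3 and C5-C9, in the step `C=[C:9]([C:5](=O)[OH:3])[C:6](N)=O>>C=[C:9]=[C:5]=O.N[C:6](=O)[OH:3]`. What changes in this step is this: a carbon-oxygen bond forms, a carbon-carbon bond breaks, a carbon-oxygen bond breaks and a carbon-carbon single bond becomes a double bond; the class of this step holds steps that start from one molecule, taken from two public data sets and computed anew, that share one pattern of such changes with it. For the class it counts which bonds change and which of them share an atom, nothing else in the molecule; no member has more than 10 non-hydrogen atoms.

The reactant is one small molecule built around C9, which carries a terminal methylene through a double bond and two carbonyl carbons through single bonds. C5 is the carbon of the carboxylic acid group, with its carbonyl oxygen and the hydroxyl oxygen O3. C6 is the carbon of the primary amide group, with its carbonyl oxygen and the amide nitrogen. In the drawing, O3 is three bonds away from C6, along the path through C5 and C9. The hydroxyl oxygen changes carbons: C5-O3 breaks and C6-O3 forms. C6-C9 breaks as well, which cuts the amide carbon off from the chain, and C5-C9 rises to a double bond. At the saddle point the reacting atoms C9, C5, O3 and C6 form a ring of four atoms.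

Two molecules come out. One is a ketene whose new double bond C5-C9 extends the chain into a run of cumulated double bonds, with C5 now bearing only C9 and its carbonyl oxygen. The other is carbamic acid, in which C6 now bears the nitrogen, its carbonyl oxygen and the hydroxyl oxygen O3.

Barriers from the minimum at the reactant end of the path, in electronic energy, in the gas phase, on geometries optimised at B3LYP-D3(BJ)/def2-SVP. At B3LYP-D3(BJ)/def2-SVP this step's barrier is 88.4 kcal/mol, at ωB97M-V/def2-TZVP 85.9 kcal/mol: a move by -2.5 kcal/mol. Its class, 343 steps computed alike, has a median of +3.6 kcal/mol for that change, with eight of ten from +0.9 kcal/mol to +6.6 kcal/mol: this step lies under the lower end of that span. What carries over to a next step computed alike is the barrier at B3LYP-D3(BJ)/def2-SVP plus the class's median, with an allowance of 3.0 kcal/mol, as an estimate of the barrier at ωB97M-V/def2-TZVP: it held in eight of ten or more of these steps. If nothing is added, this step's barrier at B3LYP-D3(BJ)/def2-SVP is 2.5 kcal/mol off the one at ωB97M-V/def2-TZVP; the sum with the median, 92.0 kcal/mol, is 6.1 kcal/mol off, outside the allowance; here the barrier at B3LYP-D3(BJ)/def2-SVP taken as it is lies nearer than the sum. This step is itself among the 343 steps counted.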